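`COC(=O)C[C:1]1=[CH:5][C@@H:3]2O[C@H:2]1[CH:9]=[CH:6]2>>COC(=O)C[C:1]#[CH:5].o1[cH:3][cH:6][cH:9][cH:2]1`

`F[C:1]1=[CH:5][C@H:3]2O[C@@H:2]1[CH:9]=[CH:6]2>>F[C:1]#[CH:5].o1[cH:3][cH:6][cH:9][cH:2]1`

The two reactions drawn here belong to one class: read from left to right, each is a retro-Diels-Alder loss of an alkyne from a 7-oxanorbornadiene to a furan.

The single change between the two structures is the group on C1: the (methoxycarbonyl)methyl member carries a methylene carbon bearing a methyl ester there, the fluoro member a fluorine atom. Each reactant is a bicycle of six ring carbons and one bridging oxygen. Its bridgeheads are C2 and C3, each bonded to the oxygen, and two carbon bridges span them: C1 and C5, joined by a double bond, and C9 and C6, also joined by a double bond. In both reactions C3-C5 and C2-C1 break, and no bond forms between atoms that were apart. C1-C5 becomes a triple bond. C3-C6 and C9-C2 each rise to a double bond, and C6-C9 drops to a single bond. The varied group sits directly on a reacting atom: C1 loses its bond to C2 and keeps the group. C5, the other alkene carbon, bears one hydrogen. Each reaction gives two molecules: furan, built from C2, C9, C6, C3 and the oxygen, and a terminal alkyne of C1 and C5, with the ester-bearing methylene on C1 in the (methoxycarbonyl)methyl member and fluorine on C1 in the fluoro member.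

Two barriers that lie 1.0 kcal/mol or less apart count as too close to call; all barriers here are electronic energies in the gas phase; for either member a barrier is the height above the reactant at its lowest located minimum; the energies at both levels rest on the geometries optimised at B3LYP-D3(BJ)/def2-SVP.

The barriers at M06-2X/def2-TZVP are 38.0 kcal/mol for the (methoxycarbonyl)methyl member and 45.9 kcal/mol for the fluoro member; the (methoxycarbonyl)methyl member's is the lower by 7.9 kcal/mol.

At ωB97M-V/def2-TZVP one finds a barrier of 41.9 kcal/mol for the (methoxycarbonyl)methyl member and of 50.0 kcal/mol for the fluoro member; the gap is 8.1 kcal/mol, and the lower barrier is the (methoxycarbonyl)methyl member's.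

Between M06-2X/def2-TZVP and ωB97M-V/def2-TZVP the two barriers move by +3.9 kcal/mol (the (methoxycarbonyl)methyl member) and +4.1 kcal/mol (the fluoro member); the gap between the two, counted as the fluoro member's barrier less the (methoxycarbonyl)methyl member's, changes from +7.9 kcal/mol to +8.1 kcal/mol, by 0.2 kcal/mol.

Over 202 counted pairs, made of 157 reactions of this class, a single barrier moves by a median of 3.9 kcal/mol, the gap of a pair by a median of 0.2 kcal/mol, signs left aside; eight of ten gaps keep within 0.4 kcal/mol; of the 83 pairs whose gap is called at M06-2X/def2-TZVP, the order is kept at ωB97M-V/def2-TZVP by 77, turned round by none and too close to call for 6; the count holds this pair too.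

Turning to a further pair of the class, what the gap is at M06-2X/def2-TZVP serves as the estimate at ωB97M-V/def2-TZVP, and 0.4 kcal/mol is what eight of ten keep within; a single barrier is another matter: its median move, 3.9 kcal/mol, is at least twice the gap's, 0.2 kcal/mol; these numbers are on the change of level alone, not on how true either level is.

Worked on this pair: a move of 0.2 kcal/mol, within the 0.4 kcal/mol that eight of ten keep; the (methoxycarbonyl)methyl member has the lower barrier at M06-2X/def2-TZVP and at ωB97M-V/def2-TZVP alike: the order holds.

How often such an estimate holds was counted on some computed cases of the class; for further cases it may hold less often.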